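The job in `Brc1ccc([N+:10](=[CH2:5])[CH-:7]/[CH:1]=[CH:6]\[CH3:9])cc1>>Brc1ccc([N:10]([CH3:5])/[CH:7]=[CH:1]\[CH:6]=[CH2:9])cc1` comes down to two bonds: H9-C9 has to break and H9-C5 has to form. Look at the left side as drawn. N10 carries the bromophenyl ring and a formal positive charge, and it is double-bonded to the methylene carbon C5. Its third neighbour is C7, which carries the formal negative charge. From C7 the chain runs on through C1 and C6, joined by a double bond, to the methyl carbon C9. So H9 leaves the methyl carbon at one end of this chain and lands on the methylene carbon at the other end. The right side shows what has to happen to the rest of the skeleton: C9-C6 rises to a double bond, C1-C7 rises to a double bond, C6-C1 drops to a single bond and N10-C5 drops to a single bond. The formal charges are gone from that side.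

The step drawn here, read from left to right, is a [1,6] shift of hydrogen from a methyl group, cis to the dipole on the far carbon of the vinyl group, to the methylene end of a vinyl azomethine ylide, giving an N-methyl-1-aminodiene.

How high is the climb for H9? And which figure deserves the name barrier, when one saddle point can be quoted from more than one starting point and with more than one level of theory?

To have a working figure, here the level is ωB97M-V/def2-TZVP//B3LYP-D3(BJ)/def2-SVP in the gas phase, energies are told in electronic energy and a barrier is measured from the reactant at its lowest located minimum, save where something else is named. On this footing the step has a barrier that comes to 7.4 kcal/mol above the reactant at its lowest located minimum, in electronic energy at ωB97M-V/def2-TZVP//B3LYP-D3(BJ)/def2-SVP in the gas phase.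

Now the starting point of the count. The lowest minimum of the reactant is one place to begin; the minimum at the reactant end of the path is another. A chemist who begins at the end of the path gets a barrier that comes to 5.0 kcal/mol above the minimum at the reactant end of the path, in electronic energy at ωB97M-V/def2-TZVP//B3LYP-D3(BJ)/def2-SVP in the gas phase.

Next, keep the geometries and change only the level used for the energy. With the saddle point and the minima on both sides kept as optimised at B3LYP-D3(BJ)/def2-SVP, the barrier in electronic energy above the reactant at its lowest located minimum in the gas phase comes to 5.2 kcal/mol at B3LYP-D3(BJ)/def2-SVP, 5.7 kcal/mol at M06-2X/6-31G(d), 7.0 kcal/mol at ωB97X-D/def2-TZVP and 7.4 kcal/mol at ωB97M-V/def2-TZVP.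

Two of these can be held up against the level that produced the geometries. For the first, with B3LYP-D3(BJ)/def2-SVP as the reference, M06-2X/6-31G(d)//B3LYP-D3(BJ)/def2-SVP moves the barrier, counted from the reactant at its lowest located minimum, by no more than 0.5 kcal/mol, in electronic energy in the gas phase: the two values count as about the same. For the second, with B3LYP-D3(BJ)/def2-SVP as the reference, ωB97X-D/def2-TZVP//B3LYP-D3(BJ)/def2-SVP gives a barrier, counted from the reactant at its lowest located minimum, that is 1.8 kcal/mol higher, in electronic energy in the gas phase.

Where does the step lead, once the former H9 sits on C5?

The calculation finds a -30.2 kcal/mol reaction energy between the minima at the two ends of the path, in electronic energy at ωB97M-V/def2-TZVP//B3LYP-D3(BJ)/def2-SVP in the gas phase.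

The step also shows a -26.2 kcal/mol reaction energy between the minima at the two ends of the path, in electronic energy at B3LYP-D3(BJ)/def2-SVP in the gas phase.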